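`C=C/C(C)=[C:2](\[NH+:3]1CCCC1)[O-:6].[OH2:9]`

The reacting carbon C2 bears two heteroatoms: the oxygen O6, which carries a formal negative charge, and the nitrogen N3, which carries a formal positive charge and the hydrogen H3. N3 belongs to a five-membered ring with four methylene groups. C2 is doubly bonded to a carbon that bears a methyl group and a vinyl group. The second partner is one water molecule, with the oxygen O9 and the hydrogen H9. The step as drawn is `C=C/C(C)=[C:2](\[NH+:3]1CCCC1)[O-:6].[OH2:9]>>C=C/C(C)=[C:2](\[N:3]1CCCC1)[OH:6].[OH2:9]`. The step drawn here, read from left to right, is a proton transfer step of an addition of a nitrogen nucleophile to a heterocumulene (the proton moves in the zwitterion over one relay molecule). Comparing the two sides, H9 moves from O9 to O6, and H3 moves from N3 to O9. Two bonds form, H3-O9 and O6-H9, and two bonds break, H3-N3 and O9-H9. The relay runs through O9, which gives up H9 and takes up H3. On the right, N3 is a neutral amine nitrogen and O6 is a hydroxyl oxygen, so both formal charges are gone. The ring on N3 stays as drawn on both sides, and so does the carbon chain with its methyl and vinyl groups.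

Following this exchange along the path calls for energies and bond orders. Unless something else is named, an energy here is an electronic energy at B3LYP-D3(BJ)/ma-def2-SVP (with p functions on hydrogen) in a conductor-like polarizable continuum model of water and a barrier is counted from the complex of the two partners; the geometries were optimised in that medium too. The bond orders are of Wiberg's kind, in the IAO basis and the charges are IAO charges. The atoms to look at are H3, between N3 and O9, and H9, between O9 and O6. At 5% of the stretch of the path in which the bonds change, the electronic energy at B3LYP-D3(BJ)/ma-def2-SVP (with p functions on hydrogen) in a conductor-like polarizable continuum model of water is 0.9 kcal/mol above the complex of the two partners, with H3-O9 at 1.67 Å (bond order 0.13), O6-H9 at 1.60 Å (0.17), H3-N3 at 1.05 Å (0.75), O9-H9 at 1.00 Å (0.70).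

Where does the transition state lie? The transition state is reached at 51% of the stretch of the path in which the bonds change. The calculation gives a barrier that comes to 8.5 kcal/mol in electronic energy above the complex of the two partners at B3LYP-D3(BJ)/ma-def2-SVP (with p functions on hydrogen) in a conductor-like polarizable continuum model of water. Right beside it stands a barrier that comes to 9.4 kcal/mol in electronic energy above the complex of the two partners at ωB97M-V/def2-TZVP//B3LYP-D3(BJ)/ma-def2-SVP (with p functions on hydrogen) in a conductor-like polarizable continuum model of water. How far have the bond changes come at this saddle point? Judged by how far the bond changes have come at the transition state, 49% on average (under 40% early, over 60% late), the transition state is central; the per cent of the stretch says where it lies on the way, which is another measure. Which of the four bonds have come further there? At the transition state, O6-H9 is further along than H3-O9, and at the transition state, O9-H9 is further along than H3-N3.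

Do the bonds change together or one after the other? Along the path H3-O9 and H3-N3 change together. As for the two bonds that break, along the path O9-H9 changes before H3-N3. O9-H9 reaches half of its change at 44% of the stretch of the path in which the bonds change, and H3-N3 reaches half of its change at 59% of that stretch. The path has a single stage.

The atoms to look at again are H3, now between O9 and N3, and H9, now between O6 and O9. At 95% of the stretch of the path in which the bonds change, the electronic energy at B3LYP-D3(BJ)/ma-def2-SVP (with p functions on hydrogen) in a conductor-like polarizable continuum model of water is 0.5 kcal/mol above the complex of the two partners, with H3-O9 at 1.00 Å (bond order 0.72), O6-H9 at 0.99 Å (0.72), H3-N3 at 1.71 Å (0.15), O9-H9 at 1.65 Å (0.14). The computed step has a -0.4 kcal/mol reaction energy in electronic energy between the minima at the two ends of the path at B3LYP-D3(BJ)/ma-def2-SVP (with p functions on hydrogen) in a conductor-like polarizable continuum model of water.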